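As drawn, the substrate `C[C@@H:6]([CH3:1])[Br:3]` carries bromine Br3 on C6, and C6 also bears a methyl group and the carbon C1, which holds H1. The other partner is the bare anion `[F-:8]`. The whole step is `[F-:8].C[C@@H:6]([CH3:1])[Br:3]>>[FH:8].C[CH:6]=[CH2:1].[Br-:3]`. F8-H1 forms, H1-C1 breaks and C6-Br3 breaks, while C1-C6 rises to a double bond. The transition state has the anti shape.

What would one expect for the height of the climb? The forecaster reasoned that the methyl group on C6 would steady the positive character building there as bromine leaves. It thought that bromide would leave readily, so that breaking the bond at C6 should not be the costly part. The forecaster judged that the cost would lie in handing H1 to fluoride, which should have to give up part of its stabilisation by the polar medium to reach the hydrogen.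

What would one expect for the energy of the step as a whole? The forecaster argued that the smaller anion would be stabilised by the medium more strongly than bromide, and that this should offset much of the gain from the proton transfer.

A convention comes ahead of any number: energies are given in electronic energy at ωB97M-V/def2-TZVP//B3LYP-D3(BJ)/ma-def2-SVP (with p functions on hydrogen) in a conductor-like polarizable continuum model of acetonitrile, unless something else is named, and a barrier is counted from the separated molecules; the geometries were optimised in that medium too.

How high is the saddle point on that scale? The calculation finds a 9.6 kcal/mol barrier in electronic energy above the separated molecules at ωB97M-V/def2-TZVP//B3LYP-D3(BJ)/ma-def2-SVP (with p functions on hydrogen) in a conductor-like polarizable continuum model of acetonitrile. On the barrier, the blind forecast of 17.0 kcal/mol for the barrier in electronic energy above the separated molecules at ωB97M-V/def2-TZVP//B3LYP-D3(BJ)/ma-def2-SVP (with p functions on hydrogen) in a conductor-like polarizable continuum model of acetonitrile lies 7.4 kcal/mol over the calculated value. The blind forecast of -14.0 kcal/mol for the reaction energy in electronic energy between the separate, relaxed molecules of the two sides at ωB97M-V/def2-TZVP//B3LYP-D3(BJ)/ma-def2-SVP (with p functions on hydrogen) in a conductor-like polarizable continuum model of acetonitrile lies 1.0 kcal/mol over the calculated value and counts as a hit.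

What does the kind of energy do to the number? Zero-point energy is the vibrational energy that a molecule keeps even in its lowest state. With that term included, the same saddle point shows a 6.5 kcal/mol barrier in electronic energy with zero-point energy above the separated molecules at ωB97M-V/def2-TZVP//B3LYP-D3(BJ)/ma-def2-SVP (with p functions on hydrogen) in a conductor-like polarizable continuum model of acetonitrile. Next comes a 6.2 kcal/mol barrier in enthalpy above the separated molecules at ωB97M-V/def2-TZVP//B3LYP-D3(BJ)/ma-def2-SVP (with p functions on hydrogen) in a conductor-like polarizable continuum model of acetonitrile. The free energy stands as a 12.8 kcal/mol barrier in free energy (harmonic, 1 atm) above the separated molecules at ωB97M-V/def2-TZVP//B3LYP-D3(BJ)/ma-def2-SVP (with p functions on hydrogen) in a conductor-like polarizable continuum model of acetonitrile, and the other treatment of the low modes yields a 13.2 kcal/mol barrier in free energy (low modes after Grimme, 1 atm) above the separated molecules at ωB97M-V/def2-TZVP//B3LYP-D3(BJ)/ma-def2-SVP (with p functions on hydrogen) in a conductor-like polarizable continuum model of acetonitrile.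

What does the standard state do? The harmonic value becomes a 10.9 kcal/mol barrier in free energy (harmonic, 1 M) above the separated molecules at ωB97M-V/def2-TZVP//B3LYP-D3(BJ)/ma-def2-SVP (with p functions on hydrogen) in a conductor-like polarizable continuum model of acetonitrile.

What do other levels give on the same geometries? Here with the saddle point and the minima on both sides kept as optimised at B3LYP-D3(BJ)/ma-def2-SVP (with p functions on hydrogen), the barrier in electronic energy above the separated molecules in a conductor-like polarizable continuum model of acetonitrile comes to 10.4 kcal/mol at B3LYP-D3(BJ)/ma-def2-SVP (with p functions on hydrogen), 5.3 kcal/mol at B3LYP-D3(BJ)/def2-TZVP, 7.1 kcal/mol at PBE0-D3(BJ)/def2-TZVP, 10.0 kcal/mol at ωB97X-D/def2-TZVP and 9.6 kcal/mol at ωB97M-V/def2-TZVP.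

What does the medium do? In the computed comparison, going from the gas phase to a conductor-like polarizable continuum model of dichloromethane at B3LYP-D3(BJ)/ma-def2-SVP (with p functions on hydrogen), both on the geometries optimised in a conductor-like polarizable continuum model of acetonitrile, in electronic energy, raises the barrier, counted from the separated molecules, by 28.8 kcal/mol. For the medium of the geometries, going from the gas phase to a conductor-like polarizable continuum model of acetonitrile at B3LYP-D3(BJ)/ma-def2-SVP (with p functions on hydrogen), both on the geometries optimised in a conductor-like polarizable continuum model of acetonitrile, in electronic energy, raises the barrier, counted from the separated molecules, by 31.4 kcal/mol. Finally, going from the gas phase to a conductor-like polarizable continuum model of water at B3LYP-D3(BJ)/ma-def2-SVP (with p functions on hydrogen), both on the geometries optimised in a conductor-like polarizable continuum model of acetonitrile, in electronic energy, raises the barrier, counted from the separated molecules, by 31.9 kcal/mol.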